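On first seeing `C[c:8]1[c:1](O)[cH:2]o[c:9]1O` and `C[C:8]1=[C:1](O)[C@H:2]2O[C@@:9]12O`, the forecaster thought of a five-membered ring folding into a fused bicycle. C9 and C2 are the two ring carbons on either side of the ring oxygen. C9 carries a hydroxyl group and C2 carries a hydrogen. In the product these two carbons are joined, so the ring oxygen, C9 and C2 make up a three-membered ring. The four carbons C8, C1, C2 and C9 make up a four-membered ring that shares the C9-C2 edge with it. As drawn, C9-C2 forms and no bond is given up. The methyl group stays on C8 and the second hydroxyl group stays on C1.

The forecaster reasoned that the starting ring would have to surrender all the stabilization of its cyclic pi system. It thought that the bicyclic product would be a very costly framework to build. The forecaster argued that the hydroxyl and methyl groups could soften this only marginally. From these points the forecaster concluded that the step should cost a great deal of energy, and that the barrier would lie above what pericyclic steps usually ask. The forecaster held that such a costly step should have a late transition state. It expected the two carbons to have closed up much of their gap by then, and it expected C9 and C2 to be largely pyramidal already.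

Now to what the calculation gives for the geometry. The path runs in one stage, and the saddle point has a single imaginary frequency of 504i cm-1. There the calculation finds a C9-C2 distance of 1.89 Å at the transition state, to be set beside a C9-C2 distance of 1.46 Å at the product end of the path.

How much bonding is there across that gap? A word on terms: by bond order is meant the Wiberg bond order in the IAO basis, by charge the IAO charge, at B3LYP-D3(BJ)/def2-SVP. The calculation gives a C9-C2 bond order of 0.44 at the transition state, and C9-C2 stands at 40% of its change in bond order. Around the four-membered ring it gives a C9-C8 bond order of 0.97, a C1-C8 bond order of 1.58 and a C1-C2 bond order of 1.03.

The charges on the two carbons that join are worth a look as well. The path starts with C9 with a charge of 0.37 e at the reactant end of the path and C2 with a charge of -0.09 e. The saddle point has C9 with a charge of 0.52 e at the transition state and C2 with a charge of -0.23 e.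

That leaves the question of how high the step is. For the energies, what follows is electronic energy at ωB97M-V/def2-TZVP on geometries from B3LYP-D3(BJ)/def2-SVP in the gas phase wherever nothing else is named, with each barrier counted from the minimum at the reactant end of the path. The calculation gives a barrier of 81.0 kcal/mol in electronic energy above the minimum at the reactant end of the path at ωB97M-V/def2-TZVP//B3LYP-D3(BJ)/def2-SVP in the gas phase. For the step from end to end it gives a reaction energy of 56.0 kcal/mol in electronic energy between the minima at the two ends of the path at ωB97M-V/def2-TZVP//B3LYP-D3(BJ)/def2-SVP in the gas phase.

The guesses can now be taken one at a time. On the length of the new bond, the blind forecast of 1.85 Å for C9-C2 at the transition state came out 0.04 Å too short, which counts as a hit. On where the saddle point lies along the path, the blind forecast that the transition state would be late does not hold: the saddle point is early. On the height, the blind forecast of 70.0 kcal/mol for the barrier in electronic energy above the minimum at the reactant end of the path at ωB97M-V/def2-TZVP//B3LYP-D3(BJ)/def2-SVP in the gas phase came out 11.0 kcal/mol too low.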